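How high is the barrier of the step `C[N-:8][N+:2]#[C:6]C(F)(F)F.C[C:9](c1c(F)c(F)c(F)c(F)c1F)=[O:3]>>C[N:8]1[N:2]=[C:6](C(F)(F)F)[O:3][C@:9]1(C)c1c(F)c(F)c(F)c(F)c1F`, and how far does that number differ from one level of theory to another?

Two bonds have to be made: C6-O3 joins C6, the carbon bearing the trifluoromethyl group, to the carbonyl oxygen O3, and N8-C9 joins N8, the nitrogen bearing a methyl group, to the carbonyl carbon C9. The drawing breaks no bond outright. O3-C9 drops to a single bond, and C6-N2, drawn triple on the left, is drawn double on the right. N8 carries a formal negative charge and N2 a formal positive one, and the product has neither. Its five-membered ring runs through N8, N2, C6, O3 and C9, and C9 keeps its methyl and pentafluorophenyl groups. The step drawn here, read from left to right, is a 1,3-dipolar cycloaddition of a nitrile imine to a carbonyl group.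

The saddle point, where the reacting atoms form a ring of five atoms, and the minima on both sides were optimised at B3LYP-D3(BJ)/def2-SVP. Two single points on those geometries come on top. The first uses M06-2X/def2-TZVP, the second PBE0-D3(BJ)/def2-SVP. What barrier does each level give on these structures? What reaction energy does each give? By how much do the two single-point levels differ from the level of the geometry?

Energies are given in electronic energy at B3LYP-D3(BJ)/def2-SVP in the gas phase and a barrier is counted from the separated molecules, unless something else is named. The optimised structures give a barrier that comes to 2.9 kcal/mol in electronic energy above the separated molecules at B3LYP-D3(BJ)/def2-SVP in the gas phase. The first single point yields a barrier that comes to 10.9 kcal/mol in electronic energy above the separated molecules at M06-2X/def2-TZVP//B3LYP-D3(BJ)/def2-SVP in the gas phase. The second single point yields a barrier that comes to 3.0 kcal/mol in electronic energy above the separated molecules at PBE0-D3(BJ)/def2-SVP//B3LYP-D3(BJ)/def2-SVP in the gas phase.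

Now the product side. The optimised structures give a reaction energy that comes to -49.1 kcal/mol in electronic energy between the separate, relaxed molecules of the two sides at B3LYP-D3(BJ)/def2-SVP in the gas phase. The first single point yields a reaction energy that comes to -52.4 kcal/mol in electronic energy between the separate, relaxed molecules of the two sides at M06-2X/def2-TZVP//B3LYP-D3(BJ)/def2-SVP in the gas phase. The second single point yields a reaction energy that comes to -57.2 kcal/mol in electronic energy between the separate, relaxed molecules of the two sides at PBE0-D3(BJ)/def2-SVP//B3LYP-D3(BJ)/def2-SVP in the gas phase.

That leaves the shifts in the barrier, taken in the same order. In electronic energy in the gas phase, the change from B3LYP-D3(BJ)/def2-SVP to M06-2X/def2-TZVP//B3LYP-D3(BJ)/def2-SVP raises the barrier, counted from the separated molecules, by 8.0 kcal/mol. For the second single point, in electronic energy in the gas phase, the change from B3LYP-D3(BJ)/def2-SVP to PBE0-D3(BJ)/def2-SVP//B3LYP-D3(BJ)/def2-SVP moves the barrier, counted from the separated molecules, by 0.1 kcal/mol: the two values count as about the same.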